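Student: Which bonds have to be made and broken to get from one side to the other in `CCC[C:3]#[N+:6][S-:2].C[C:5]#[C:9]C(F)(F)F>>CCC[c:3]1[n:6][s:2][c:5](C)[c:9]1C(F)(F)F`?

Tutor: Two bonds have to be made, C3-C9 and S2-C5, and the two triple bonds, C3-N6 and C9-C5, have to give up their triple character. The step drawn here, read from left to right, is a 1,3-dipolar cycloaddition of a nitrile sulfide to an alkyne. Start on the left with the nitrile sulfide. A propyl chain sits on C3, and C3 is joined by its triple bond to N6, which carries a positive formal charge. N6 is in turn joined to S2, which carries a negative formal charge and ends the chain of atoms. The other molecule on the left is an alkyne. Its carbon C9, the partner of C3, bears a trifluoromethyl group, and its carbon C5, the partner of S2, bears a methyl group. On the right stands one neutral molecule, an isothiazole, with a five-membered ring that runs from C3 to N6, S2, C5 and C9 and back to C3. Sulfur and nitrogen are direct neighbours in that ring, and C3-N6 and C9-C5 are now ring bonds.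

By reaction energy is meant the difference between the separate, relaxed molecules of the two sides; electronic energies in the gas phase are used throughout; the geometries come from B3LYP-D3(BJ)/def2-SVP and stay the same at both levels. This step's reaction energy reads -82.6 kcal/mol at B3LYP-D3(BJ)/def2-SVP and -78.1 kcal/mol at B3LYP-D3(BJ)/def2-TZVP, a shift of +4.5 kcal/mol. In this class, with 396 steps counted, shifts run from +1.8 kcal/mol to +4.3 kcal/mol in eight cases of ten, with a median of +3.0 kcal/mol; this step is among those counted and lies over that span. Given a further step of the class, add 3.0 kcal/mol to the value at B3LYP-D3(BJ)/def2-SVP, and the result estimates its reaction energy at B3LYP-D3(BJ)/def2-TZVP, give or take 1.3 kcal/mol, as far as that span reaches from the median; the margin is on the shift between the two levels alone, not on how accurate either level is. Applied to this step, the rule turns -82.6 kcal/mol into -79.6 kcal/mol (plus 3.0 kcal/mol), where B3LYP-D3(BJ)/def2-TZVP gives -78.1 kcal/mol; the difference, 1.5 kcal/mol, is outside the margin.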